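`CC(=O)OC[C:8]1=[CH:2][CH:4]=[CH:1][C@@H:9]1[SiH3:6]>>CC(=O)OC[C:8]1([SiH3:6])[CH:2]=[CH:4][CH:1]=[CH:9]1`

`CO[C:8]1=[CH:2][CH:4]=[CH:1][C@@H:9]1[SiH3:6]>>CO[C:8]1([SiH3:6])[CH:2]=[CH:4][CH:1]=[CH:9]1`

The pair shown is made of two reactions of a single class: from left to right as drawn, a [1,5]-sigmatropic shift of a silyl group around a cyclopentadiene ring each time.

One group separates the acetoxymethyl member from the methoxy member, the group on C8: in the acetoxymethyl member a methylene carbon is attached to C8 and carries the ester oxygen, and in the methoxy member an oxygen is attached to C8 directly. The left-hand side of each reaction is a cyclopentadiene ring of the five carbons C8, C2, C4, C1 and C9, with the silyl group on C9, the saturated ring carbon, and with double bonds between C8 and C2 and between C4 and C1. The right-hand side is an isomer with the same ring, in which C8 is the saturated ring carbon and carries the silyl group as well as the varied group. The same changes apply to both members. Si6-C8 is a new bond and Si6-C9 is lost. C8-C2 and C4-C1 each drop to a single bond, and C2-C4 and C9-C1 each rise to a double bond. The varied group stands on C8 on both sides, and so on an atom whose bonds change. On the left-hand side that atom is next to C9, which bears the silicon, and on the right-hand side it bears the silicon itself.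

Reactants and products keep their gas-phase structures, and the solvent model is applied to these in a single-point calculation; only the medium changes; the reaction energies stay electronic and at B3LYP-D3(BJ)/def2-SVP; one definition serves both members: right-hand side less left-hand side, taken between the reactant and the product, each at its lowest located minimum; a difference of 1.0 kcal/mol or less is too close to call; above that, the lower reaction energy is the more negative or less positive one.

In the gas phase the reaction energy of the acetoxymethyl member is 3.7 kcal/mol and that of the methoxy member 14.8 kcal/mol: a difference of 11.1 kcal/mol, and the acetoxymethyl member lies lower.

The acetoxymethyl member's reaction energy in a conductor-like polarizable continuum model of acetonitrile amounts to 3.8 kcal/mol, the methoxy member's to 14.8 kcal/mol; the acetoxymethyl member's reaction energy is the lower of the two, by 11.0 kcal/mol.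

On paper, the methoxy member's reaction forwards and the acetoxymethyl member's backwards add up to an exchange, whose energy is the methoxy member's reaction energy less the acetoxymethyl member's.

On going from the gas phase to the conductor-like model of acetonitrile the reaction energy of the acetoxymethyl member shifts by +0.1 kcal/mol, the one of the methoxy member by 0.0 kcal/mol; the difference between the two changes by 0.1 kcal/mol, from +11.1 kcal/mol to +11.0 kcal/mol.

In this class, where 127 pairs of 106 reactions are counted, by size, reaction energies shift by 0.2 kcal/mol in the median and differences change by 0.4 kcal/mol; eight in ten differences change by no more than 0.6 kcal/mol; of 108 pairs with a lower member in the gas phase, that member is still the lower in the conductor-like model of acetonitrile in 104, the other one in none, and the call is too close in 4; this pair is part of that count.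

If a further pair from the class is to be judged, take the difference in the conductor-like model of acetonitrile to be its value in the gas phase: within 0.6 kcal/mol of that value eight times out of ten; the lower member stays the lower in 104 of 108 pairs that can be ranked; here the difference is no steadier than a single reaction energy, whose median shift is 0.2 kcal/mol against 0.4 kcal/mol; what is measured is the change of medium, not the error of the continuum model.

This pair: a change of 0.1 kcal/mol in the difference, within the 0.6 kcal/mol that covers eight pairs in ten; the ranking is the same both times: the acetoxymethyl member lies lower in the gas phase and in the conductor-like model of acetonitrile.

How often such an estimate holds was counted on some computed cases of the class; for further cases it may hold less often.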